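Two drawings lie in front of me. `CN(C=O)[C:11](C)=[O:10].[CH4:7]>>CN(C=O)[C:11](C)([OH:10])[CH3:7]` is the first reaction; `[C-:2]#[O+:4].C=[CH:8]/[C:1](C)=N\O>>C=[CH:8][C:2](=[O:4])/[C:1](C)=N\O` is the second reaction. Methane adding across an acetyl carbonyl, carbon monoxide entering between a vinyl carbon and an oxime carbon: how do the barriers of these two stand against each other, in electronic energy and in free energy?

I start with the first reaction. One reactant is built around a nitrogen with three groups on it: a methyl group, a formyl group and an acetyl group. The acetyl carbon is C11 and its oxygen is O10. The partner is methane. Its carbon is C7, and H7 is the hydrogen that moves.

Now I follow the labels. C7-H7 breaks. C11-C7 forms. O10-H7 forms. C11-O10 drops to a single bond. I read that as one carbon-hydrogen bond of methane opened across one carbon-oxygen double bond: the carbon lands on C11, the hydrogen lands on O10. At the transition state the reacting atoms form a ring of four atoms. I check the neighbours. C11 starts with three and ends with four: a hydroxyl oxygen, two methyl carbons and the nitrogen. O10 starts with one neighbour and ends with two. The acetyl carbonyl is gone, and a hydroxyl group stands where none stood at the start. The formyl group and the methyl group on nitrogen sit in the product just as they sit in the reactant. The hydrogens of this drawing sit on the methyl groups, on the formyl carbon and on methane.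

Now the second reaction. Carbon monoxide brings C2 and O4, joined by a triple bond, with a formal minus on carbon and a formal plus on oxygen. The partner is an open chain. C8 is the inner carbon of a vinyl group, and it is bonded to C1, the oxime carbon. C1 also bears a methyl group and a double bond to nitrogen, and that nitrogen bears a hydroxyl group.

Again I follow the labels. C1-C8 breaks. C2-C1 forms. C2-C8 forms. C2-O4 drops to a double bond. So C2 stands between C8 and C1 in the product, with O4 on it as a ketone oxygen. C1 keeps its methyl group and its nitrogen and swaps C8 for C2. C8 keeps its vinyl partner and swaps C1 for C2. The formal charges are gone. At the transition state three of the four named atoms form a ring, and a bond that changes lies outside it. The hydrogens of this drawing sit on the methyl group, on the vinyl carbons and on the oxime oxygen, and each one stays on its atom from start to end.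

I lay the drawings next to each other. In each, two bonds form, one breaks, and a carbon-oxygen multiple bond drops in order. In each, the product holds a new carbon-carbon bond. They part at the bond that breaks: a carbon-hydrogen bond in one drawing, a carbon-carbon bond in the other. They part at the carbon-oxygen bond too: a double bond turns single in one, a triple bond turns double in the other. The groups around the change are different as well, acyl groups on a nitrogen in one drawing, a vinyl group and an oxime in the other.

Reading the pair for where the moving atoms lie, I find that one or more of the bonds that form or break in the first reaction end at a hydrogen atom, in the second reaction none does; both start from two molecules and end as one; the two are paired because their electronic barriers lie within 5.0 kcal/mol, their heavy atoms within three, they share no molecule and are not of one class.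

Each barrier is counted from the separated molecules; all stand at ωB97M-V/def2-TZVP on geometries from B3LYP-D3(BJ)/def2-SVP in the gas phase. Zero-point and thermal terms come from a frequency calculation at B3LYP-D3(BJ)/def2-SVP, at 298.15 K.

From electronic energy to free energy, the first reaction's barrier in kcal/mol reads 80.6 (electronic energy), 78.4 (zero-point energy added), 77.6 (enthalpy), 87.4 (free energy, harmonic, 1 atm), 85.9 (free energy, low modes after Grimme, 1 M).

For the second reaction, in kcal/mol: 80.3 in electronic energy, 79.9 with zero-point energy, 79.2 as an enthalpy, 90.0 as a free energy (harmonic, 1 atm), 88.2 as a free energy (low modes after Grimme, 1 M).

At 298.15 K a move of the standard state from 1 atm to 1 M takes 1.9 kcal/mol (RT ln 24.46) off both free-energy barriers: two molecules become one saddle point in each reaction. Apart from the standard state, the last step moves the first reaction's barrier by about +0.4 and the second's by about 0.0 kcal/mol: the low modes' treatment after Grimme.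

In electronic energy the two barriers lie within 1.0 kcal/mol of each other; in free energy (low modes after Grimme, 1 M) the second reaction's is the higher by 2.3 kcal/mol. Zero-point energy gives -1.8, the step to enthalpy -0.1, the step to free energy -1.0 and the last step +0.3 kcal/mol to the first reaction's barrier less the second's: in sum -2.6 kcal/mol, from +0.3 kcal/mol in electronic energy to -2.3 kcal/mol in free energy (low modes after Grimme, 1 M); a plus raises the first reaction's barrier against the second's. Of the four steps zero-point energy moves the gap most; that step leads in 57 of every 100 pairs of this kind (a hydrogen at the changing bonds in one reaction alone; both from two molecules to one) chosen as this one is, computed alike, in which one step leads at all. Adding zero-point energy moves the first reaction's barrier by -2.2 and the second reaction's by -0.4 kcal/mol: the first reaction's step is the lower.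

C7-H7 sits in methane, at the carbon that ends bonded to C11.

Counted off the drawings, the first reaction has eleven bonds to hydrogen at its start and the second seven. The first reaction has eleven modes above 2,500 cm-1 in the two separate molecules and ten at the saddle point; the second has seven and seven; in both the first count equals the number of bonds to hydrogen atoms; C7-H7, the one bond to hydrogen that breaks in the first reaction, stands beside one such mode that is missing at its saddle point; the second reaction has no bond to hydrogen that breaks and keeps every such mode. The first reaction's zero-point step has -4.7 from the modes above 2,500 cm-1 and +2.5 kcal/mol from all other modes together, the second's +0.1 and -0.5 kcal/mol: the part of the modes above 2,500 cm-1 is the lower in the first reaction. In this pair, as in 67 of 100 of its kind, the lower zero-point step is that of the reaction with a hydrogen among the atoms whose bonds form or break; here every pair of the kind is counted, whichever step leads, and only the two zero-point steps are compared. Stretches of bonds to hydrogen make up the modes above 2,500 cm-1; the first reaction's saddle point has one such stretch fewer than the two separate molecules, that of the bond to hydrogen that breaks, and that stretch's zero-point energy comes off the barrier; of the gap of 4.8 kcal/mol that the modes above 2,500 cm-1 put between the two zero-point steps, all other modes together close 3.0 kcal/mol again.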